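A: Which bonds form and break in this step? `COc1ccc2cc(-c3ccc(OC)c([CH:2]=[O:3])c3)ccc2c1.[MnH:8]<-1<-2(<-[C-]#[O+])(<-[NH:6](CC[P:1]1(C)C)CC[P:4]2(C)C)<-[C-]#[O+]>>COc1ccc2cc(-c3ccc(OC)c([CH2:2][O-:3])c3)ccc2c1.[Mn+:8]<-1<-2(<-[C-]#[O+])(<-[P:4](C)(C)CC[NH:6]1CC[P:1]2(C)C)<-[C-]#[O+]`

B: As drawn, C2-H8 forms while Mn8-H8 breaks. What happens here is the shift of a hydride from a pincer complex of manganese to a carbonyl group, as far as the ion pair.

A: What sits on the metal, and what is the partner?

B: The ligands of Mn8 at the start include two carbon monoxide ligands and an amine pincer with two dimethylphosphino arms. Mn8 also carries H8, and N6 carries H6. The partner is an aryl aldehyde with C2 and O3 as its carbonyl group, a methoxy group on the neighbouring ring carbon, and a second aryl group on the same benzene ring, bearing a methoxy group of its own. At the start the two molecules form a single complex. The neural network potential OrbMol v2 gave energies and geometries. The complex was treated as a singlet at all three points.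

A: What did the forecast say?

B: The forecaster saw the structures, the type of step, the method and a remark on the start, but no number. The forecaster judged the hydride quite hydridic, with two electron-rich dimethylphosphino arms on the metal and small methyl groups leaving the aldehyde free to approach. It reasoned that H6 was the key helper, tightening its hydrogen bond to O3 as negative charge gathered there and holding the developing alkoxide against the cationic metal fragment. It judged that contact the main thing paying for charge separation. It reasoned that the methoxy group beside the aldehyde and the extended biaryl system made C2 a somewhat weaker acceptor than in a simple aldehyde. It expected an uphill or nearly level step, as the carbon monoxide ligands absorbed charge loss poorly and the metal left behind was a cation with a vacant site. It therefore committed to a moderate barrier and expected a somewhat late saddle point, with the bond from Mn8 to H8 clearly stretched and C2-H8 still long.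

A: How did the energies turn out?

B: OrbMol v2 was fitted to ωB97M-V/def2-TZVPD, and a small network taught at this level on similar steps corrected the electronic energies. Zero-point energy is not part of the electronic energies, while a hydrogen moves in this step. The zero is the starting form, in gas-phase electronic energy. The calculation found a saddle point 4.1 kcal/mol above the start. Only one starting arrangement and conformer of the partners was followed. The guess of 13.0 kcal/mol for the barrier came out 8.9 kcal/mol too high.

A: And where does the step finish?

B: The end lies at -0.8 kcal/mol against the start, which counts as level. The step ends at an ion pair, in which O3 is held by H6 on N6. Though it is not drawn, at the end H8 is still held by Mn8 as well.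

A: What does the saddle point look like around H8?

B: C2-H8 reads 1.66 Å at the saddle point, and Mn8-H8 is 1.68 Å at the transition state. The angle Mn8-H8-C2 measures 151° in the transition state. On C2-H8 in the transition structure the forecaster gave 1.58 Å, which is 0.08 Å too short. On Mn8-H8 at the saddle point the forecaster gave 1.76 Å, which is 0.08 Å too long.

A: And around H6 and the carbonyl group?

B: O3···H6 comes to 1.79 Å at the transition state, and at the saddle point N6-H6 stands at 1.03 Å. At the saddle point O3-C2 comes to 1.24 Å.

A: How does the pincer sit on the metal there?

B: Mn8-N6 comes to 2.14 Å at the saddle. Mn8-P1 is 2.25 Å at the saddle point, and Mn8-P4 stands at 2.24 Å at the saddle. Bond lengths at the start and the end are left out, as too few were checked. Just this one step of the cycle was calculated.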